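The bonds to be made are read from the drawn reaction, `O=C(c1ccc([C:9]#[N+:6][S-:1])cc1)C(F)(F)F.Cl[C:2]#[CH:3]>>O=C(c1ccc(-[c:9]2[n:6][s:1][cH:3][c:2]2Cl)cc1)C(F)(F)F`: C9-C2 and S1-C3. The step drawn here, read from left to right, is a 1,3-dipolar cycloaddition of a nitrile sulfide to an alkyne. One molecule holds an open chain of three atoms: C9 is joined to N6 by a triple bond, and N6 is joined to S1 by a single bond. N6 bears a formal positive charge and S1 a formal negative charge. C9 carries a benzene ring, and the ring position para to C9 carries a ketone carbonyl group, whose carbon also bears a trifluoromethyl group. The other molecule is chloroacetylene, in which C2 and C3 share a triple bond; C2 carries the chlorine atom and C3 the hydrogen atom. The two alkyne carbons differ, and the drawing fixes one orientation of the partners. C9-C2 links the carbon end of the chain to the chlorine-bearing carbon, and S1-C3 links the sulfur end to the hydrogen-bearing carbon. The product is an isothiazole, a five-membered ring that runs C9, N6, S1, C3, C2 and closes back to C9. C9-N6 and C2-C3, each drawn as a triple bond in its reactant, are both aromatic ring bonds in the product. The drawn product carries no formal charge on N6 or S1. A solvent model enters by single points alone, on the geometries optimised in the gas phase; as its zero a barrier has the separated molecules; the level is B3LYP-D3(BJ)/def2-SVP throughout, and the kind of energy is electronic. This step has a barrier of 8.6 kcal/mol in the gas phase and one of 9.7 kcal/mol in a conductor-like polarizable continuum model of toluene: a change of +1.1 kcal/mol. Across the 413 steps counted in this class, the median shift of the barrier is +1.3 kcal/mol; eight of ten lie between +1.0 kcal/mol and +2.0 kcal/mol; this step, itself counted, lies within that span. For a further step that belongs to this class, the estimate of the barrier in the conductor-like model of toluene is the value in the gas phase plus 1.3 kcal/mol; the margin that goes with the estimate is 0.7 kcal/mol, the span's greatest distance from the median; such a margin leaves the continuum model's own error aside; with 0.7 kcal/mol of margin on 1.3 kcal/mol, eight cases of ten share the sign of the shift, while its size runs from +1.0 kcal/mol to +2.0 kcal/mol. Taking this step as the case, 8.6 kcal/mol plus 1.3 kcal/mol is 9.9 kcal/mol; the barrier computed in the conductor-like model of toluene is 9.7 kcal/mol; the gap, 0.2 kcal/mol, lies inside the margin; had nothing been added, 1.1 kcal/mol would lie between the two.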